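`c1cc2ccc(O)c(c2cc1)[C@H:6](c1ccc(cc1)OC)[N:7]1[CH2:2][CH2:1][CH:8]([OH:5])[CH2:3][CH2:4]1`

The rings of this molecule meet at the carbon C6, which joins a benzene ring bearing a methoxy group para to C6, a naphthalene bearing a hydroxyl group on the ring carbon next to the junction, and a piperidine ring through its nitrogen N7. `c1cc2ccc(O)c(c2cc1)[C@H:6](c1ccc(cc1)OC)[N:7]1[CH2:2][CH2:1][CH:8]([OH:5])[CH2:3][CH2:4]1` The moving part is the piperidine ring itself, whose atoms run C4-C3-C8-C1-C2-N7 and close back onto C4, with the hydroxyl oxygen O5 attached to C8. What happens here is a piperidine ring moving out of its chair. The groups on C6 travel with N7 as the ring atoms move. Structures and energies were computed with a neural network potential, OrbMol v2. In the chair, O5 on C8 is axial and C6 on N7 is equatorial. The path starts from this chair, which need not be the lower one.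

The forecaster began from the saturated amine ring, took the familiar passage from chair to twist form as the baseline, and let N7 soften the torsions a little. The axial hydroxyl on C8, in contact with the axial hydrogens on C2 and C4, seemed to raise the start slightly, and leaving the chair promised to relieve this and trim both the barrier and the end energy. The lone pair on N7 was judged to accept a strong hydrogen bond from the naphthol hydroxyl, and this bond was taken to persist through the motion as the group on C6 rotated and the nitrogen adjusted. A small penalty was added where the torsions around N7 passed through eclipsing and the group on C6 brushed the hydrogens on C2 and C4. In the twist form the hydroxyl on C8 might lean toward the nitrogen, but with the lone pair already occupied the gain looked small. The forecast was therefore a barrier near that of the parent ring and a moderately uphill end.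

The potential was built to copy ωB97M-V in def2-TZVPD. The two minima are a chair and a twist-boat. The scale is gas-phase electronic energy, from the first minimum. The calculated path crosses a saddle point 11.4 kcal/mol above the start. The barrier belongs to one initial conformer. The guess of 9.8 kcal/mol for the barrier ended up 1.6 kcal/mol too low. At the top of the barrier the total pucker of the ring comes to 0.59 Å; it is 0.58 Å in the chair and 0.78 Å in the twist-boat. The angle sum at N7 moves from about 335° through 334° at the top of the barrier to about 340°. The second minimum sits 5.9 kcal/mol above the first. That minimum then faces 5.5 kcal/mol for the reverse step. For the end minus the start the forecast came to 4.9 kcal/mol, 1.0 kcal/mol too low. The opposite chair lies beyond this step and was left out.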